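The bonds to be made and broken are read from the reaction `CCC(=O)[N-:1][N+:6](C)=[CH2:2].C[C:8]#[C:4]CO>>CCC(=O)[N:1]1[N:6](C)[CH2:2][C:4](CO)=[C:8]1C`. The step drawn here, read from left to right, is a 1,3-dipolar cycloaddition of an azomethine imine to an alkyne. C2-C4 and N1-C8 are the bonds that form, and none of the drawn bonds breaks outright. The azomethine imine, `[CH2:2]=[N+:6](C)[N-:1]C(=O)CC`, is a chain of three atoms: the methylene carbon C2 is double-bonded to N6, and N6 is single-bonded to N1. N6 carries a methyl group and the formal positive charge; N1 carries a propanoyl group and the formal negative charge. The alkyne, `C[C:8]#[C:4]CO`, has its triple bond between C4 and C8, with a hydroxymethyl group on C4 and a methyl group on C8. C2 bonds to the carbon bearing the hydroxymethyl group, and N1 bonds to the carbon bearing the methyl group. C2-N6 drops to a single bond, and C4-C8 becomes a double bond. The product, `CCC(=O)[N:1]1[C:8](C)=[C:4](CO)[CH2:2][N:6]1C`, carries no formal charge, and its five-membered ring runs through N1, N6, C2, C4 and C8. Each barrier stands above the separated molecules; nothing was optimised in a solvent model: the gas-phase geometries are kept, and the energy in such a model is computed on them as they are; all barriers rest on electronic energies from B3LYP-D3(BJ)/def2-SVP. This step's barrier is 9.1 kcal/mol in the gas phase and 10.7 kcal/mol in a conductor-like polarizable continuum model of acetonitrile; that makes a shift of +1.6 kcal/mol. Taking the 187 counted steps of the class together, the barrier shifts by a median of +3.1 kcal/mol, in eight of ten steps by +1.7 kcal/mol to +5.7 kcal/mol; this step belongs to those counted and lies below that span. For a further step that belongs to this class, the estimate of the barrier in the conductor-like model of acetonitrile is the value in the gas phase plus 3.1 kcal/mol, plus or minus 2.6 kcal/mol, the span's greatest distance from the median; no error of a continuum model is in that margin, only the spread of the shift; at 2.6 kcal/mol the margin is over half of the median's 3.1 kcal/mol: the rule says which way the barrier shifts rather than how far. With this step's own numbers the rule reads 9.1 kcal/mol plus 3.1 kcal/mol, or 12.2 kcal/mol, and the calculation in the conductor-like model of acetonitrile has 10.7 kcal/mol, so that 1.5 kcal/mol lies between the two, inside the margin; had nothing been added, 1.6 kcal/mol would lie between the two; the margin goes by the span's longer side, so a step past the end that lies nearer the median may still be inside it.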